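In `[H]/N=[C:3](C#N)\[CH:5]=[N:1]\C=C>>[H]/N=[C:3](C#N)\[N+:1](C=C)=[C-:5]\[H]` one bond has to be made, C3-N1, and one has to be broken, C3-C5. What changes in this step is this: a carbon-nitrogen bond forms and a carbon-carbon bond breaks; the class of this step holds steps that start from one molecule, taken from two public data sets and computed anew, that share one pattern of such changes with it. The class takes in which changing bonds share an atom and leaves out all else in a structure; in size the members go up to 10 non-hydrogen atoms.

What does the reactant look like as drawn? It is an open chain. C3 carries three groups: an imine nitrogen, doubly bonded and bearing a hydrogen, a cyano group, and C5. C5 bears one hydrogen and is joined by a double bond to N1. N1 has a vinyl group as its second neighbour.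

Which atom changes partner? C3 stands in both changing bonds. C5 and N1 are direct neighbours, so C3 passes from one end of their double bond to the other: C3-C5 breaks and C3-N1 forms in the same step.

What is new in the product? The new bond gives N1 three neighbours, C3, C5 and the vinyl carbon, and N1 is drawn with a formal positive charge. C5 has N1 and its hydrogen as neighbours and is drawn with a formal negative charge.

Counted from the minimum at the reactant end of the path: electronic energies, gas phase, geometries from B3LYP-D3(BJ)/def2-SVP throughout. Between M06-2X/def2-TZVP and ωB97M-V/def2-TZVP this step's barrier moves by +0.7 kcal/mol: from 74.6 kcal/mol to 75.3 kcal/mol. Eight of ten of the 297 steps of its class computed alike show a move between -1.4 kcal/mol and +2.3 kcal/mol, with a median of -0.6 kcal/mol: this step lies inside that span. The class moves by -0.6 kcal/mol in the median, by less than its allowance; on a single step the median may help or not; for a next step computed alike expect the barrier at ωB97M-V/def2-TZVP within 2.9 kcal/mol of its barrier at M06-2X/def2-TZVP plus the class's median: the sum lay that near in eight of ten or more of the steps counted. If nothing is added, this step's barrier at M06-2X/def2-TZVP is 0.7 kcal/mol off the one at ωB97M-V/def2-TZVP; with the median added the sum reads 74.0 kcal/mol and misses by 1.3 kcal/mol: within the allowance; for this one step adding the median widens the miss. This step is one of the 297 steps counted.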